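`C[Si](C)(C)/[CH:6]=[CH:5]\[O:9][CH2:1][CH:7]=[CH2:2]>>C[Si](C)(C)[C@@H:6]([CH2:2][CH:7]=[CH2:1])[CH:5]=[O:9]`

Which atom of the allyl vinyl ether chain, a carbon of one of the two double bonds or the ether oxygen O9, carries the added negative charge at the saddle point?

Take only what the drawing shows. The reactant `C[Si](C)(C)/[CH:6]=[CH:5]\[O:9][CH2:1][CH:7]=[CH2:2]` is an allyl vinyl ether whose vinyl carbon C6 bears a trimethylsilyl group. The product `C[Si](C)(C)[C@@H:6]([CH2:2][CH:7]=[CH2:1])[CH:5]=[O:9]` is an aldehyde with the silyl group and an allyl group on the carbon next to the carbonyl. One bond forms, C6-C2, and one bond breaks, O9-C1. The reacting atoms close a ring of six atoms at the transition state, in the boat shape.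

The Wiberg bond orders (IAO basis, at B3LYP-D3(BJ)/def2-SVP) of the bonds that change, each at the reactant end of the path, at the transition state and at the product end: C6-C2 0.00, 0.26, 0.98; O9-C1 0.94, 0.38, 0.00; C5-O9 1.09, 1.41, 1.88; C1-C7 1.02, 1.40, 1.97; C6-C5 1.82, 1.51, 1.03; C7-C2 1.97, 1.56, 1.03.

C6-C2 joins the silyl-bearing vinyl carbon to the terminal methylene of the allyl group, and O9-C1 ties the ether oxygen to the allylic methylene. The synchronicity at the transition state is 0.62: it is counted only over the bonds that form or break (C6-C2 and O9-C1), not over those that only change their order, and 1 would mean that all of them have gone through the same share of their change in bond order. A saddle point on the chain of O9 and its five carbon partners is accepted only with its vibration in hand: the transition state has a single imaginary frequency of 392i cm-1; of the stretching of the two forming and breaking bonds in that mode O9-C1 makes up the largest share, 57%.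

Reactant end of the path, transition state, product end: in that order, the labelled atoms' IAO charges, at B3LYP-D3(BJ)/def2-SVP, in e: C6 -0.54, -0.47, -0.41; C5 0.09, 0.16, 0.26; O9 -0.32, -0.43, -0.40; C1 -0.04, -0.12, -0.29; C7 -0.13, -0.17, -0.12; C2 -0.29, -0.20, -0.23.

O9 is the ether oxygen of the reactant, set between the vinyl carbon C5 and the allylic carbon C1, and it is the carbonyl oxygen of the aldehyde in the product. In the computed charges, among the labelled atoms O9 has become more negative by 0.11 e on the way to the transition state, more than any other. O9 is one end of the O9-C1 bond named in the imaginary mode. Over all six labelled atoms of the ring, about half of the shift in charge on the labelled atoms is done by the transition state.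

For the rearrangement of the silyl-substituted ether to the aldehyde the calculation gives a 38.1 kcal/mol barrier in electronic energy above the reactant at its lowest located minimum at ωB97M-V/def2-TZVP//B3LYP-D3(BJ)/def2-SVP in the gas phase.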